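Let us walk through this one from the reactant end, where all bonds still stand as drawn. You have two molecules: ethane, `C[CH3:5]`, and its partner `C[C:1]([N:4]=[C:2]=N)=[CH2:7]`. Look at the partner closely. The methylene carbon C7 is doubly bonded to C1, C1 carries a methyl group and the nitrogen N4, and N4 is doubly bonded to C2, which holds a further double bond to a terminal nitrogen. The product is `[H]/N=[C:2](/[N:4]=[C:1](C)[CH3:7])[CH2:5]C`.

What has to happen to get there? Compare the two sides. The hydrogen H5 leaves the ethane carbon C5, so C5-H5 breaks. It ends up on the methylene carbon, so C7-H5 forms. The ethyl carbon becomes attached to the central carbon of the cumulated unit, so C5-C2 forms. In the chain between them, C7-C1 drops to a single bond, C1-N4 rises to a double bond, and C2-N4 drops to a single bond. Count the atoms involved: C5, H5, C7, C1, N4, C2. At the transition state the reacting atoms form a ring of six.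

That leaves you with questions. Where on the path does the transition state lie? How high is it? Which of the changing bonds has come further there? And does the path pass through any resting place?

Two conventions, then we set off. On the words, by bond order is meant the Wiberg bond order in the IAO basis. On the energies, unless something else is named, an energy here is an electronic energy at B3LYP-D3(BJ)/def2-SVP in the gas phase, and a barrier is counted from the complex of the two partners.

Start where the stretch opens and look at the hydrogen and at the gap between the two carbons: at 1% of the stretch of the path in which the bonds change the electronic energy at B3LYP-D3(BJ)/def2-SVP in the gas phase is 23.2 kcal/mol above the complex of the two partners, with C7-H5 at 1.90 Å (bond order 0.05), C5-C2 at 2.52 Å (0.03), C5-H5 at 1.08 Å (0.89).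

Now move on to the top. Where is it? In the calculation, the transition state comes at 36% of the stretch of the path in which the bonds change, and judged by how far the bond changes have come, the transition state is central. What do the three bonds look like there? You find that at 36% of the stretch of the path in which the bonds change the electronic energy at B3LYP-D3(BJ)/def2-SVP in the gas phase is 53.8 kcal/mol above the complex of the two partners, with C7-H5 at 1.32 Å (bond order 0.52), C5-C2 at 2.32 Å (0.32), C5-H5 at 1.49 Å (0.38). Which of them has come further? At the transition state, C7-H5 is further along than C5-C2, and likewise C5-H5 is further along than C5-C2 at the transition state. Is there a resting place anywhere? Here the path runs in one stage.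

Past the top, keep your eye on the carbon-carbon contact and ask where the hydrogen now stands: at 76% of the stretch of the path in which the bonds change the electronic energy at B3LYP-D3(BJ)/def2-SVP in the gas phase is 28.0 kcal/mol above the complex of the two partners, with C7-H5 at 1.10 Å (bond order 0.89), C5-C2 at 2.03 Å (0.76), C5-H5 at 1.95 Å (0.03).

How high is the climb, then? The path's own top corresponds to a barrier of 53.8 kcal/mol in electronic energy above the complex of the two partners at B3LYP-D3(BJ)/def2-SVP in the gas phase. Energies recomputed on the same geometries yield a barrier of 58.8 kcal/mol in electronic energy above the complex of the two partners at ωB97M-V/def2-TZVP//B3LYP-D3(BJ)/def2-SVP in the gas phase.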